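On the reactant side stand two small carbonyl compounds, `C[CH:6](C)[CH:9]=O` and `N[CH:5]=[O:7]`: an aldehyde whose formyl group hangs on an isopropyl carbon, and a formamide with its amino group on the carbonyl carbon. The product is `C[CH:6](C)[CH:5](N)[O:7][CH:9]=O`, a formate ester. Going by the drawings, C6-C5 forms, C9-O7 forms and C6-C9 breaks. To fix the names, partner A is `C[CH:6](C)[CH:9]=O`, which bears C6 and C9, and partner B is `N[CH:5]=[O:7]`, which bears C5 and O7. In the calculation, where the path begins, the two partners lie side by side in one complex.

Reactant end of the path, transition state, product end: in that order, the Wiberg orders (IAO basis, at B3LYP-D3(BJ)/def2-SVP) of the bonds that change: C6-C5 0.00, 0.28, 0.98; C9-O7 0.00, 0.64, 1.14; C6-C9 0.97, 0.38, 0.01; C5-O7 1.74, 1.19, 0.85.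

C6-C9 is the bond that holds the formyl group to the isopropyl carbon, and C6-C5 is the new link from that carbon to the amide carbon; of the bonds that form or break, C6-C9, which breaks, has come furthest at the transition state, 61% of its change in bond order, and C6-C5, which forms, least, 28%. A synchronicity of 1 would mean that the bonds that form or break (C6-C5, C9-O7 and C6-C9) have all gone through the same share of their change in bond order at the transition state; it is 0.79, and the bonds that only change their order are not counted in it. The aldehyde has to let go of its formyl group while the amide only opens its carbonyl group, and to reach its shape at the transition state partner A needs 65.6 kcal/mol of electronic energy and partner B 12.6 kcal/mol at B3LYP-D3(BJ)/def2-SVP in the gas phase: the larger part of the distortion is partner A's. Against that cost the calculation sets an electronic interaction energy of -14.5 kcal/mol between the two distorted partners at the transition state at B3LYP-D3(BJ)/def2-SVP in the gas phase.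

Again reactant end, transition state, product end of the path: the labelled atoms' IAO charges, at B3LYP-D3(BJ)/def2-SVP, in e: C6 -0.13, -0.24, -0.08; C9 0.26, 0.34, 0.40; O7 -0.47, -0.40, -0.35; C5 0.32, 0.29, 0.19.

C6 is the isopropyl carbon, flanked by two methyl groups, bonded to the formyl carbon at the start and to the amide carbon at the end; of the three places it is at the transition state that C6 is most negative: by 0.11 e against the reactant end of the path, by 0.16 e against the product end. Added up over the changing bonds that end at one atom, the Wiberg orders at the reactant end of the path, at the transition state and at the product end come to: C6 (C6-C5 and C6-C9): 0.97, 0.66, 0.99, lowest at the transition state. Of every 100 labelled atoms, in the steps computed for this set as this one was, that have two or more changing bonds and are more negative at the transition state than at either end of the path, the sum of these bonds' orders is lowest at the transition state, by 0.10 or more against both ends, in 95, neither lowest nor highest by that much in 5, and highest in 0; C6 is one of the 95 with the lowest sum at the transition state.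

For the swap of the formyl group from carbon to the amide oxygen, through a ring of four reacting atoms, the computed result is a barrier of 68.3 kcal/mol in electronic energy above the separated molecules at ωB97M-V/def2-TZVP//B3LYP-D3(BJ)/def2-SVP in the gas phase.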